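`O=[C:1]1[CH:2]=[C:3](C(F)(F)F)[C@@H:6]1c1cccnc1`

Which bonds have to be made and broken among C1, C2, C3 and C6 in `O=[C:1]1[CH:2]=[C:3](C(F)(F)F)[C@@H:6]1c1cccnc1>>O=[C:1]=[CH:2]/[C:3](C(F)(F)F)=[CH:6]\c1cccnc1`?

As drawn, from left to right, this step is an electrocyclic ring opening of a cyclobutenone to a vinylketene.

Which bonds change between the two drawings? C1-C6 breaks. No new bond joins two atoms that stand unbonded in the reactant. In the drawing, C1-C2 rises to a double bond, C3-C6 rises to a double bond, and C2-C3 drops to a single bond.

What is the molecule on the left? It holds a four-membered carbon ring. The atoms of that ring are C1, C2, C3 and C6, with a double bond between C2 and C3. Its one drawn stereocentre is C6.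

What sits on those atoms? C1 is a carbonyl carbon, double-bonded to the oxygen. C2 bears a hydrogen. C3 bears the trifluoromethyl group. C6 bears a hydrogen and a pyridine ring, which is joined through a carbon one atom removed from the ring nitrogen.

What is the molecule on the right? It is an open chain that runs from the oxygen through C1, C2 and C3 to C6. The oxygen and C2 are both double-bonded to C1, which makes that end of the chain a ketene. The other end is an alkene between C3 and C6, and C6 is a stereocentre no longer. Across that double bond, the drawing places the pyridine ring on the same side as C2 and opposite the trifluoromethyl group.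

The energies are electronic, in the gas phase; by reaction energy is meant the difference between the reactant and the product, each at its lowest located minimum; the geometries come from B3LYP-D3(BJ)/def2-SVP and stay the same at both levels.

At B3LYP-D3(BJ)/def2-SVP this step's reaction energy is -9.5 kcal/mol; at B3LYP-D3(BJ)/def2-TZVP it is -11.4 kcal/mol; the shift is -1.9 kcal/mol.

Over 919 counted steps of this class, the shift has its median at -1.8 kcal/mol; -2.9 kcal/mol to -0.7 kcal/mol holds eight of ten; this step, one of those counted, lies inside that span.

For a further step in this class, its reaction energy at B3LYP-D3(BJ)/def2-SVP less 1.8 kcal/mol stands for the one at B3LYP-D3(BJ)/def2-TZVP; the margin is 1.1 kcal/mol, as far as that span reaches from the median; that margin is on the change of level alone.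

For this step the rule yields -9.5 kcal/mol less 1.8 kcal/mol, that is -11.3 kcal/mol; the calculation at B3LYP-D3(BJ)/def2-TZVP has -11.4 kcal/mol; 0.1 kcal/mol apart, inside the margin.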